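On the left of `COc1cccc([CH2:4][CH2:3][S@@:9](C)=[O:2])c1>>COc1cccc([CH:4]=[CH2:3])c1.C[S:9][OH:2]` a benzene ring carries a methoxy group and, meta to it, a two-carbon chain that ends at the sulfur of a sulfoxide. The step drawn here, read from left to right, is a sulfoxide syn elimination.

Take the chain atom by atom. C4 is the methylene carbon joined directly to the ring; it bears H4, another hydrogen and the bond to C3. C3 is the methylene carbon joined to sulfur; it bears two hydrogens and has C4 on one side and S9 on the other. S9 carries three groups: C3, a methyl group and O2, drawn with a double bond. The sulfur is drawn with a defined configuration, so the reactant is one of two mirror-image forms. O2 has S9 as its one neighbour and bears no hydrogen in the reactant.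

Five atoms take part, all but the hydrogen carrying labels, and they make one unbroken line along the bonds: H4 on C4, C4 on C3, C3 on S9, S9 on O2. The ring, the methoxy group and the methyl group on sulfur carry none.

Set the two sides against each other and two bonds break while one forms. H4-C4 breaks. C3-S9 breaks, and this parts the carbon chain from the sulfur. H4-O2 forms, between the hydrogen taken from C4 and the oxygen on sulfur. C4-C3 rises to a double bond, so the two carbons stay joined. S9-O2 drops to a single bond.

One molecule stands on the left and two stand on the right. In `[CH2:3]=[CH:4]c1cccc(OC)c1` the ring now carries a vinyl group: C4 bears one hydrogen and C3 bears two. In `C[S:9][OH:2]` the sulfur bears the methyl group and O2, and O2 now bears the former H4.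

Counted from the reactant at its lowest located minimum; in this class one molecule passes through the saddle point; all at B3LYP-D3(BJ)/def2-SVP, geometries and harmonic frequencies too, as an ideal gas at 298.15 K and 1 atm. Added here are the changes in zero-point energy and thermal enthalpy and the entropy term, which is minus the temperature times the change in entropy. The barrier goes from 25.0 kcal/mol in electronic energy to 20.3 kcal/mol in free energy: by -4.7 kcal/mol. The entropy term alone comes to -0.5 kcal/mol: a single molecule keeps its translation and nearly all its rotation on the way to the saddle point. 66 reactions counted for the class: a median correction of -4.0 kcal/mol, four in five between -4.8 kcal/mol and -3.1 kcal/mol; here it lies inside that range. Among these reactions a correction of -4.0 kcal/mol brought the electronic barrier to the one in free energy, within a margin of 0.9 kcal/mol, in at least four cases in five. 25.0 kcal/mol less 4.0 kcal/mol leaves 21.0 kcal/mol; computed: 20.3 kcal/mol; the gap, 0.7 kcal/mol, lies inside the margin. B3LYP-D3(BJ)/def2-SVP puts this step's electronic barrier too low: on the same geometries ωB97M-V/def2-TZVP gives 35.7 kcal/mol.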